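The forecaster could see the structures and the bonds that change, and it could see no computed number at all. Take the same seat for a moment. Here is the step: `c12c(cc(c(OC)c1)[C@@H]([N:4](CCC[CH2:2][Br:8])[C@H](C)c1ccccc1)C)C=CC(O2)(C)C>>c1(cc2c(C=CC(C)(O2)C)cc1[C@H](C)[N+:4]1([CH2:2]CCC1)[C@H](C)c1ccccc1)OC.[Br-:8]`

What can you read off this drawing? The reactant carries a four-carbon chain on its amine nitrogen, and that chain ends in bromine. The product is a cation with a five-membered ring that holds the nitrogen, and a bromide anion stands beside it. So N4-C2 forms and C2-Br8 breaks. As drawn, the step is a cyclisation in which an amine drives out bromide from its own chain.

How high would you put the barrier? The forecaster reasoned that a neutral molecule would give a cation and an anion, and it argued that nothing in the gas phase would ease those charges. It thought that closing this ring should come cheaply. It also thought that bromide would leave readily and that the primary carbon C2 would be easy to reach. The forecaster reasoned that the large framework around the amine would help spread the positive charge. On the other side, the forecaster argued that a quaternary nitrogen with two branched benzylic groups would cost energy. The short tether should also prevent a straight line of nitrogen, carbon and bromine. The forecaster weighed both sides and named one figure for the barrier.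

And the geometry? The forecaster expected C2-Br8 to be strongly stretched at the saddle point. It expected N4-C2 to be somewhat longer than the final bond, and it thought the ring would keep that bond from getting shorter.

Now turn to the calculation. Behind structures and energies stands OrbMol v2, a neural network potential. The measure is gas-phase electronic energy, from the path's first minimum.

How high is the climb? The calculation finds a 26.7 kcal/mol barrier. The blind guess of 25.0 kcal/mol for the barrier proved 1.7 kcal/mol too low. And the step as a whole? It comes with a 6.9 kcal/mol reaction energy between the minima at either end, where the products lie together as an ion pair. The path started from a single starting conformer.

How far have the two bonds changed at the saddle point? GFN2-xTB yielded the Wiberg bond orders. The computed structure has a bond order of 0.30 for N4-C2 at the saddle and a bond order of 0.56 for C2-Br8.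

What about the distances? Take the bond to bromine. The reactant has C2-Br8 at 1.96 Å at the path's start, and the saddle point has C2-Br8 of length 2.50 Å in the transition structure. The forecast of 2.60 Å for C2-Br8 proved 0.10 Å too long.

Now take the bond to nitrogen. The product has N4-C2 measuring 1.53 Å at the end of the path, and the saddle point has N4-C2 of length 2.10 Å at the saddle point. The guess of 2.05 Å for N4-C2 lay 0.05 Å too short. The potential imitates ωB97M-V/def2-TZVPD. The uphill reaction energy belongs to the gas phase. A polar solvent stabilises the ammonium and bromide ions, and there such a ring closure runs downhill.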